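`O=[S:3]1(=O)[CH2:4][CH:1]=[CH:8][C:9](C2CCC2)=[CH:7][CH2:2]1`

S3 carries two oxygens and sits in the ring between two methylene carbons, C4 and C2, each holding just its two hydrogens. Next to them on either side stands an alkene carbon with one hydrogen: C1 beside C4, C7 beside C2. So neither carbon that is bonded to sulfur bears a substituent, and neither does its neighbour. The one carbon substituent on the ring is a cyclobutyl group on C9. C9 is bonded to C7 and stands two bonds from C2; along the other arm, through C8 and C1, it stands three bonds from C4. The two arms of the ring therefore differ as drawn: C7 has the substituted carbon as its neighbour, while C1 has C8, which carries one hydrogen.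

Written out with labels, the whole step is `O=[S:3]1(=O)[CH2:4][CH:1]=[CH:8][C:9](C2CCC2)=[CH:7][CH2:2]1>>O=[S:3]=O.C1CC(/[C:9](=[CH:8]/[CH:1]=[CH2:4])[CH:7]=[CH2:2])C1`.

As drawn, from left to right, this step is a cheletropic loss of sulfur dioxide from a 2,7-dihydrothiepine 1,1-dioxide to a hexa-1,3,5-triene whose middle double bond is cis along the chain.

Now the bookkeeping, bond by bond. The ring of the reactant `O=[S:3]1(=O)[CH2:4][CH:1]=[CH:8][C:9](C2CCC2)=[CH:7][CH2:2]1` has seven atoms: S3, C4, C1, C8, C9, C7 and C2. C4-S3 breaks. C2-S3 breaks. Those are the two bonds that break, and no two atoms that were unbonded in the reactant end up bonded. S3 leaves with both of its oxygens as `O=S=O`, and no hydrogen moves.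

What stays behind is an open chain of six carbons, in the order C4, C1, C8, C9, C7, C2, and its double bonds have to be redrawn. C4-C1 rises to a double bond. C1-C8 drops to a single bond. C8-C9 rises to a double bond. C9-C7 drops to a single bond. C7-C2 rises to a double bond. The two double bonds of the ring have become three in the chain, and the triene is `C=C/C=C(\C=C)C1CCC1`.

In that product C4 and C2 are the two methylene ends of the chain. The cyclobutyl group stays on C9, now a carbon of the middle double bond, and no bond of its own ring changes as drawn. No species on either side carries a formal charge.

A bond's progress is the share made of its change in Wiberg bond order from end to end of the path; the energies, electronic, in the gas phase, at B3LYP-D3(BJ)/def2-SVP, count from the minimum at the reactant end of the path.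

21.4 kcal/mol up to the saddle point, +9.1 kcal/mol from end to end of the path.

The saddle point has C4-S3 at 2.24 Å (bond order 0.34) and C2-S3 at 2.51 Å (bond order 0.20).

At the saddle point the two breaking bonds have come 64% of their way on the mean; its class, 106 steps computed alike, has a median of 64%, with eight of ten from 59% to 67%: this step lies inside that span.

Of these steps the half with a reaction energy of +12.3 kcal/mol or under has its saddle points at a median of 63%, the other half at 65%: 2 points apart, the less uphill half the less far along, but step by step the tie is weak (a correlation of +0.47 between reaction energy and progress; under +0.50): in this class the two halves do not part clearly; this step is of the less uphill half.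

Beside two other classes computed alike, from the most downhill on, each with its median reaction energy and the median of how far the bonds have come at its saddle points: a diimide reduction of an alkyne, 76 steps: -89.2 kcal/mol, 16%; a 1,3-dipolar cycloaddition of an azimine to an alkene, 227 steps: -29.2 kcal/mol, 38%; this step's class, 106 steps: +12.3 kcal/mol, 64%.

A next step of this step's class has 5 points to allow for around the class's median: eight of ten or more of its steps keep within that. For steps of this kind the more reliable ωB97M-V/def2-TZVP puts the barrier about 17 kcal/mol higher than B3LYP-D3(BJ)/def2-SVP does, which would make it about 38 kcal/mol for this step. ωB97M-V/def2-TZVP also gives this step a reaction energy of +21.4 kcal/mol. At ωB97M-V/def2-TZVP the median reaction energy for this step's class would be about +22 kcal/mol in place of +12.3 kcal/mol.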